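How high is the climb in `C[C:1]#[N+:4][CH2-:2].C=[C:9]=[CH2:5]>>C=[C:9]1[C:1](C)=[N:4][CH2:2][CH2:5]1`, and how far have the new bonds come at its top?

The forecaster thought at once of a very reactive dipole on the left of the arrow, with a high-lying filled orbital. Only the structures were on the table at that point, so let us read them together, then finish the forecast, then go to the calculation item by item.

Take the left-hand species. C1 carries the methyl group and is bonded to N4, and N4 is bonded to the methylene carbon C2, so the chain of three atoms runs C1, N4, C2. As drawn, N4 bears the positive charge and C2 the negative one. The right-hand species has three carbons in a row joined by two double bonds, with C9 in the middle and C5 at one end. Keep the labels close; every distance below is named by them.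

The step drawn here, read from left to right, is a 1,3-dipolar cycloaddition of a nitrile ylide to an alkene.

Partner A is `[CH2-:2][N+:4]#[C:1]C`, which bears C1, C2 and N4, and partner B is `C=[C:9]=[CH2:5]`, which bears C5 and C9.

Two bonds form, C1-C9 and C2-C5. Each joins one end of the three-atom chain to one carbon of partner B: C1 meets the central carbon C9, and C2 meets the terminal carbon C5. C9-C5 drops to a single bond, and C1-N4 drops from a triple to a double bond. The remaining double bond of partner B ends up outside the new ring. The ring of the product is five-membered and holds one carbon-nitrogen double bond.

Now we return to the forecast. The forecaster pictured C1 as the carbene-like, most polarizable end of the dipole. It reasoned that C9 would be the carbon of partner B most willing to accept electron density. Bonding at C9 should turn the cumulated system into a simple alkene. The forecaster expected a shorter distance for C1-C9 than for C2-C5 at the transition state. It reasoned that the electronic part of the barrier should be small, since the dipole would be so reactive. It argued that tying up the two partners would carry the free-energy cost above the complex. The forecaster concluded that both forming bonds would still be long at the top. Long contacts like these should put the transition state early on the path. Keep those expectations in mind as we go on.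

Before any energy, one convention needs stating: what follows is free energy (low modes after Grimme, 1 atm) at ωB97M-V/def2-TZVP on geometries from B3LYP-D3(BJ)/def2-SVP in the gas phase, with each barrier counted from the complex of the two partners, wherever nothing else is named.

For the climb itself, the calculation gives a barrier that comes to 13.4 kcal/mol in free energy (low modes after Grimme, 1 atm) above the complex of the two partners at ωB97M-V/def2-TZVP//B3LYP-D3(BJ)/def2-SVP in the gas phase. The blind forecast of 15.0 kcal/mol for the barrier in free energy (low modes after Grimme, 1 atm) above the complex of the two partners at ωB97M-V/def2-TZVP//B3LYP-D3(BJ)/def2-SVP in the gas phase turned out 1.6 kcal/mol too high, which counts as a hit.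

Past the top, the path ends in the ring with a reaction energy that comes to -78.2 kcal/mol in free energy (low modes after Grimme, 1 atm) between the minima at the two ends of the path at ωB97M-V/def2-TZVP//B3LYP-D3(BJ)/def2-SVP in the gas phase. As for its profile, the path runs in one stage.

Let us turn to the geometry, starting from the finished ring, which has a C1-C9 distance of 1.49 Å at the product end of the path and a C2-C5 distance of 1.55 Å. The saddle point itself has a C1-C9 distance of 2.38 Å at the transition state. The forecast of 2.15 Å for C1-C9 turned out 0.23 Å too short. The same structure has a C2-C5 distance of 2.66 Å. The forecast of 2.45 Å for C2-C5 turned out 0.21 Å too short.

Next, the electrons. Which way does charge travel between the partners? The orbitals of the two partners give a lead: the gap from the HOMO of partner B to the LUMO of partner A at B3LYP-D3(BJ)/def2-SVP, 7.2 eV, is larger than the gap from the HOMO of partner A to the LUMO of partner B at B3LYP-D3(BJ)/def2-SVP, 5.6 eV. For what comes next, bond orders are Wiberg bond orders in the IAO basis and charges are IAO charges, at B3LYP-D3(BJ)/def2-SVP. Partner A has given up 0.13 e of charge at the transition state, and partner B has taken up 0.13 e of charge at the transition state.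

How far have the bonds themselves come? The two new ones show a bond order of 0.22 for C1-C9 at the transition state and a bond order of 0.20 for C2-C5. Among the bonds already present in the partners, the structure has a bond order of 1.74 for C9-C5 and a bond order of 1.47 for C2-N4. C1-C9 has covered 21% of the way to its product bond order, and C2-C5 has covered 20% of the way to its product bond order. The two forming bonds have made 20% of their change in bond order on average. Side by side, C1-C9 and C2-C5 are about equally far along at the transition state, with a synchronicity of 0.98 at the transition state.

That brings us to where this saddle point sits on the path. The blind forecast that the transition state would be early holds: this is an early transition state.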